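In `O=C1CC[N+:2](=[CH2:5])[N-:1]1`, N1 carries the formal negative charge and stands next to the carbonyl group, while N2 carries the formal positive charge and is doubly bonded to the methylene carbon C5. In `N#CC[CH:3]=[CH2:4]`, the alkene carbon C3 bears the cyanomethyl group and C4 is a terminal methylene end. The product side is `N#CC[C@@H:3]1[CH2:5][N:2]2CCC(=O)[N:1]2[CH2:4]1`. As drawn, from left to right, this step is a 1,3-dipolar cycloaddition of an azomethine imine to an alkene. C5-C3 and N1-C4 are new bonds; C5-N2 drops to a single bond, and C3-C4 drops to a single bond.

The forecaster reasoned that the alkene bore only an alkyl-type substituent and was neither a strong acceptor nor a strong donor. It reasoned that the cyano group would exert only mild inductive withdrawal from one carbon away. The forecaster thought that the carbonyl group would delocalize the charge on N1 and lower its nucleophilic reactivity. It concluded that the barrier of this thermal step would stand above those of activated alkenes. The forecaster argued that trading two pi bonds for two sigma bonds would make the step strongly exothermic, and that loss of the dipole's delocalization would temper this.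

Here the level is ωB97M-V/def2-TZVP//B3LYP-D3(BJ)/def2-SVP in the gas phase, energies are told in electronic energy and a barrier is measured from the separated molecules, save where something else is named. For the endo transition state, the calculation gives a barrier of 9.9 kcal/mol above the separated molecules, in electronic energy at ωB97M-V/def2-TZVP//B3LYP-D3(BJ)/def2-SVP in the gas phase. The blind forecast of 24.0 kcal/mol for the barrier in electronic energy above the separated molecules at ωB97M-V/def2-TZVP//B3LYP-D3(BJ)/def2-SVP in the gas phase lies 14.1 kcal/mol over the calculated value.

The same saddle point can now be taken through the other kinds of energy in turn. Zero-point energy brings a barrier of 11.7 kcal/mol above the separated molecules, in electronic energy with zero-point energy at ωB97M-V/def2-TZVP//B3LYP-D3(BJ)/def2-SVP in the gas phase. Enthalpy yields a barrier of 10.9 kcal/mol above the separated molecules, in enthalpy at ωB97M-V/def2-TZVP//B3LYP-D3(BJ)/def2-SVP in the gas phase. Free energy arrives at a barrier of 25.6 kcal/mol above the separated molecules, in free energy (harmonic, 1 atm) at ωB97M-V/def2-TZVP//B3LYP-D3(BJ)/def2-SVP in the gas phase. The treatment of low modes leaves a barrier of 25.7 kcal/mol above the separated molecules, in free energy (low modes after Grimme, 1 atm) at ωB97M-V/def2-TZVP//B3LYP-D3(BJ)/def2-SVP in the gas phase. For dissolved species, the standard state of a free energy is a fixed reference concentration of each species, taken in place of a fixed gas pressure. On that reference, the harmonic treatment gives a barrier of 23.7 kcal/mol above the separated molecules, in free energy (harmonic, 1 M) at ωB97M-V/def2-TZVP//B3LYP-D3(BJ)/def2-SVP in the gas phase. The treatment of low modes on the same reference gives a barrier of 23.8 kcal/mol above the separated molecules, in free energy (low modes after Grimme, 1 M) at ωB97M-V/def2-TZVP//B3LYP-D3(BJ)/def2-SVP in the gas phase.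

The next question is how high the same saddle point stands at other levels of theory. The barrier in electronic energy above the separated molecules in the gas phase, always with the saddle point and the minima on both sides as optimised at B3LYP-D3(BJ)/def2-SVP, comes to 5.3 kcal/mol at B3LYP-D3(BJ)/def2-SVP, 6.0 kcal/mol at M06-2X/6-31G(d), 11.3 kcal/mol at ωB97X-D/def2-TZVP and 9.9 kcal/mol at ωB97M-V/def2-TZVP. With B3LYP-D3(BJ)/def2-SVP as the reference, M06-2X/6-31G(d)//B3LYP-D3(BJ)/def2-SVP moves the barrier, counted from the separated molecules, by no more than 0.7 kcal/mol, in electronic energy in the gas phase: the two values count as about the same. With B3LYP-D3(BJ)/def2-SVP as the reference, ωB97X-D/def2-TZVP//B3LYP-D3(BJ)/def2-SVP gives a barrier, counted from the separated molecules, that is 6.0 kcal/mol higher, in electronic energy in the gas phase.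

What remains is where the step leads. The path ends with a reaction energy of -33.3 kcal/mol between the minima at the two ends of the path, in electronic energy at ωB97M-V/def2-TZVP//B3LYP-D3(BJ)/def2-SVP in the gas phase. The geometry's own level gives a reaction energy of -28.9 kcal/mol between the minima at the two ends of the path, in electronic energy at B3LYP-D3(BJ)/def2-SVP in the gas phase. The two sides show a reaction energy of -44.9 kcal/mol between the separate, relaxed molecules of the two sides, in electronic energy at ωB97M-V/def2-TZVP//B3LYP-D3(BJ)/def2-SVP in the gas phase. The blind forecast of -31.0 kcal/mol for the reaction energy in electronic energy between the separate, relaxed molecules of the two sides at ωB97M-V/def2-TZVP//B3LYP-D3(BJ)/def2-SVP in the gas phase lies 13.9 kcal/mol over the calculated value.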